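The forecaster thought of an internal base on seeing the structures. The step as drawn is `CC[S+:1]([CH2:7][CH3:2])[CH-:8]c1ccc(F)cc1>>[CH2:2]=[CH2:7].CC[S:1][CH2:8]c1ccc(F)cc1`. As drawn, from left to right, this step is an alpha',beta elimination of a free sulfonium ylide over five centres, the ylide carbon taking the beta hydrogen, giving an alkene and a sulfide. The sulfur S1 carries the formal positive charge and three carbon groups: one ethyl group that stays, a second ethyl group joined through C7, and the carbon C8. C8 carries the formal negative charge, one hydrogen and the para-fluorophenyl ring. C2 is the methyl end of that second ethyl group, and H2 is one of its three hydrogens. As drawn, H2-C8 forms, H2-C2 breaks and C7-S1 breaks, while C2-C7 gains double-bond character. The products are ethylene, `C=C`, and the neutral sulfide `CC[S:1][CH2:8]c1ccc(F)cc1`, in which C8 has become a benzylic methylene group still bonded to S1.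

The forecaster reasoned that the aryl ring would spread the negative charge of C8. That delocalization should make C8 a weaker base than an alkyl ylide carbon, and it should raise the barrier. The para fluorine was thought to add a small further withdrawal. H2 was thought to have no extra acidity on its unactivated primary carbon. The forecaster argued that H2 would leave only because C7-S1 would be breaking at the same time. The sulfur was expected to depart as a good neutral leaving group. The step should be clearly downhill, and that should argue against a late transition state. Against this, the forecaster reasoned that a cyclic proton transfer with base and leaving group tied into one ring would need progress in both coordinates before the crest. The forecaster concluded that the balance of these points would fix the height of the barrier. It concluded that the transition state would be central, with C7-S1 and H2-C2 both stretched.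

The setting, unless another is named: enthalpy, ωB97M-V/def2-TZVP//B3LYP-D3(BJ)/def2-SVP, the gas phase, with a barrier measured from the reactant at its lowest located minimum. The overall balance of the step comes to a -22.3 kcal/mol reaction energy at ωB97M-V/def2-TZVP//B3LYP-D3(BJ)/def2-SVP in the gas phase, in enthalpy, between the separate, relaxed molecules of the two sides. How high is the crest? Keeping the structures of the saddle point and of the minima on both sides as B3LYP-D3(BJ)/def2-SVP gave them, the barrier in enthalpy above the reactant at its lowest located minimum in the gas phase is 10.1 kcal/mol at B3LYP-D3(BJ)/def2-SVP, 10.8 kcal/mol at B3LYP-D3(BJ)/6-31G(d), 13.4 kcal/mol at B3LYP-D3(BJ)/def2-TZVP, 19.1 kcal/mol at ωB97X-D/def2-TZVP and 19.7 kcal/mol at ωB97M-V/def2-TZVP. The blind forecast of 28.0 kcal/mol for the barrier in enthalpy above the reactant at its lowest located minimum at ωB97M-V/def2-TZVP//B3LYP-D3(BJ)/def2-SVP in the gas phase lies 8.3 kcal/mol over the calculated value.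

The geometry of the transfer comes next. The carbon that gives up the hydrogen starts with H2-C2 measuring 1.10 Å at the reactant end of the path and then shows H2-C2 measuring 1.24 Å at the transition state. The forecast of 1.35 Å for H2-C2 is 0.11 Å longer than the calculated value. At the sulfur the optimised structures have C7-S1 measuring 1.89 Å at the reactant end of the path, then C7-S1 measuring 2.45 Å at the transition state. The forecast of 2.35 Å for C7-S1 is 0.10 Å shorter than the calculated value and counts as a hit. At C8 the calculation shows H2-C8 measuring 1.63 Å, then H2-C8 measuring 1.10 Å at the product end of the path. H2-C2 at the transition state, 1.24 Å, is shorter than H2-C8, 1.63 Å. The four atoms H2, C2, C7 and S1 define an angle H2-C2-C7-S1 of -2° at the transition state.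

The charges are IAO charges and the bond orders are of Wiberg's kind, in the IAO basis, at B3LYP-D3(BJ)/def2-SVP. The saddle point has an H2-C8 bond order of 0.28 at the transition state, an H2-C2 bond order of 0.65 and a C7-S1 bond order of 0.37. The carbon-carbon link of the departing ethyl group has a C2-C7 bond order of 1.31. S1 carries 0.71 e on S1 at the reactant end of the path, then 0.39 e on S1 at the transition state. C8 carries -0.59 e on C8 at the reactant end of the path, then -0.42 e on C8 at the transition state.

How far has each bond come? H2-C8 has made 29% of its change in bond order, and H2-C2 has made 32% of its change in bond order. C7-S1 has made 55% of its change in bond order. At the transition state, H2-C2 is less advanced than C7-S1. Along the path the bonds change in one stage. The three forming and breaking bonds have made 39% of their change in bond order on average at the transition state. The blind forecast that the transition state would be central does not hold: this is an early transition state.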